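For `C/[N+:1]([CH2-:4])=[CH:2]\C#N.C1CC1[CH:6]=[CH2:5]>>C[N:1]1[CH2:4][C@H:6](C2CC2)[CH2:5][C@H:2]1C#N`, which bonds have to change, and how high is the barrier?

Start with the bonds. Two have to be made, C2-C5 and C4-C6, and C5-C6 drops to a single bond. The labels tell you where each one sits. The partner with the cyano group has N1 at its centre. N1 carries a methyl group and a formal positive charge, it is double-bonded to C2, and it is single-bonded to C4, a methylene end with a formal negative charge. C2 carries one hydrogen and the cyano group. The other partner is a cyclopropane ring with a vinyl group on it: C6 is the vinyl carbon joined to the ring, and C5 is the terminal methylene carbon.

Now follow the atoms. C2, the carbon with the cyano group, bonds to C5, the terminal carbon of the vinyl group. C4 bonds to C6, the carbon that holds the cyclopropyl group. Count round the product: N1, C4, C6, C5, C2 and back to N1 make a five-membered ring. In that ring N1 is formally neutral, its methyl group is still on it, and it carries no double bond. C2 keeps the cyano group and C6 keeps the cyclopropyl group, whose three-membered ring stands intact as drawn. C2 and C6 are the two stereocentres of the product as drawn. Both new bonds belong to the same step, and the saddle point of that step has the exo shape.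

Each number in a solvent rests on single points at the gas-phase geometries, in electronic energy at B3LYP-D3(BJ)/def2-SVP, and is set against the gas phase; the barrier is counted from the complex of the two partners; up to 0.5 kcal/mol counts as about the same.

For this step, the calculation gives a barrier of 5.5 kcal/mol in the gas phase.

For acetonitrile, the conductor-like model raises the barrier by 1.8 kcal/mol; SMD raises it by 2.1 kcal/mol.

For toluene, the conductor-like model raises the barrier by 1.0 kcal/mol; SMD raises it by 1.2 kcal/mol.

Acetonitrile leaves the barrier 0.8 kcal/mol above where toluene leaves it, both in the conductor-like model.

Charges are IAO charges.

The labelled atoms are N1, C2 and C4 of the cyano-bearing partner and C5 and C6 of the vinyl group, and the bonds that change at them are C2-C5, C4-C6, C5-C6, C2-N1 and C4-N1, the last in its computed order, though it is drawn single on both sides.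

At the transition state the labelled atoms bear 0.14 e less charge, signs aside, than at the reactant end of the path.

Of every 100 steps computed alike whose labelled atoms bear over 0.10 e less charge, signs aside, at the transition state, acetonitrile in the conductor-like model lowers the barrier in 31, leaves it about the same in 37 and raises it in 32: this step is one of the 32 with the higher barrier; in SMD acetonitrile raises this step's barrier.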